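In `C[O:8][C:1](C)(C)[C:2]#[CH:6]>>C[O:8][CH:6]=[C:2]=[C:1](C)C`, O8-C6 has to be made and O8-C1 has to be broken. In this step a carbon-oxygen bond forms, a carbon-oxygen bond breaks, a carbon-carbon single bond becomes a double bond and a carbon-carbon triple bond becomes a double bond; the steps of its class, steps that start from one molecule, taken from two public data sets and computed anew, all share this pattern of bonds between the same elements. For the class it counts which bonds change and which of them share an atom, nothing else in the molecule; no member has more than 8 non-hydrogen atoms.

The starting molecule is an open-chain methyl ether with a terminal alkyne, and O8 is its only heteroatom. C1 bears four non-hydrogen neighbours: two methyl groups, O8 and C2. O8 sits between C1 and a methyl group. C2 bears no hydrogen; a single bond joins it to C1 and a triple bond joins it to C6. C6 is the alkyne end and bears the one alkyne hydrogen. Both sides of the reaction hold the same atoms, so the step is an isomerisation of one molecule, with no second partner. The methoxy group passes from C1 to C6, with C2 in between. C2-C6 drops to a double bond, and C1-C2 rises to a double bond. At the saddle point O8, C1, C2 and C6 form a ring of four atoms. The product is an allene: C2 now stands between the two double bonds, C6 bears O8 and one hydrogen, and C1 bears the two methyl groups.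

Both barriers are electronic energies in the gas phase, counted from the minimum at the reactant end of the path, on geometries from B3LYP-D3(BJ)/def2-SVP. 67.5 kcal/mol at M06-2X/def2-TZVP, 62.6 kcal/mol at ωB97M-V/def2-TZVP: this step's barrier moves by -4.9 kcal/mol between the two. Eight of ten of the 34 steps of its class computed alike show a move between -6.0 kcal/mol and -4.7 kcal/mol, with a median of -5.3 kcal/mol: this step lies inside that span. A next step of this class computed alike: its barrier at M06-2X/def2-TZVP plus the class's median, give or take 0.7 kcal/mol, is what to expect at ωB97M-V/def2-TZVP: it held in eight of ten or more of these steps. With nothing added this step's barriers at M06-2X/def2-TZVP and at ωB97M-V/def2-TZVP lie 4.9 kcal/mol apart; the sum with the median, 62.2 kcal/mol, is 0.4 kcal/mol off, within the allowance. This step is itself among the 34 steps counted.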